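The bonds to break in `COC(=O)[C:9]1=[CH:7][C@@H:2]2[C@H](C)[C@H](SC)[C@H:3]1[O:6][C:8]2=O>>COC(=O)[C:9]1=[CH:3][C@@H](SC)[C@@H](C)[CH:2]=[CH:7]1.O=[C:8]=[O:6]` are C2-C8 and C3-O6, and with them C8 and O6 leave the molecule as carbon dioxide, in which O6-C8 rises to a double bond. The starting material holds a six-membered carbon ring. Two of its carbons, C2 and C3, are linked a second time through C8 and O6, and C8 carries a carbonyl oxygen. Going round the ring from C2 to C3 one way, you pass C7 and C9; going the other way, you pass a carbon with a methyl group and then a carbon with a methylthio group. C9 carries the methyl ester group and has a double bond to C7, and C7, C2 and C3 each bear one hydrogen. Inside the ring, C7-C9 drops to a single bond, C2-C7 rises to a double bond and C9-C3 rises to a double bond. The ring product has two double bonds joined by one single bond. C2 and C3 now each have a hydrogen and two ring neighbours and nothing else. 30 reactions that we have computed ourselves make up a card (a summary in numbers, counted over reactions of one class) of this reaction's class: each is, as drawn, a retro-Diels-Alder loss of carbon dioxide from the bicyclic adduct of a 2-pyrone and an alkene; these reactions all start from the adduct of 2-pyrone, methyl 2-pyrone-3-carboxylate or methyl 2-pyrone-5-carboxylate, and an alkene that bears two or three groups on its double bond. At ωB97M-V/def2-TZVP//B3LYP-D3(BJ)/def2-SVP in the gas phase, all energies are electronic; a barrier counts from the minimum at the reactant end of the path. Eight of ten barriers of the card lie between 37.2 kcal/mol and 40.1 kcal/mol; the median is 38.5 kcal/mol. On its own members, one left out at a time, the card's estimate errs by 1.2 kcal/mol on the mean and stays within two kcal/mol for 93% of them. For this reaction, left out of the count, the card says 38.5 kcal/mol. This reaction's own calculation finds a barrier of 37.3 kcal/mol. That lies at the lower edge of the span of the card's middle eight tenths, within 0.1 kcal/mol of that end. 1.2 kcal/mol too high: so the estimate came out, a miss about as large as the card's mean error of 1.2 kcal/mol. At the saddle point, C2-C8: between 1.77 Å and 1.85 Å in eight of ten of the card's reactions, 1.81 Å by the card's estimate, 1.81 Å in the calculation; C3-O6: between 2.11 Å and 2.23 Å in eight of ten of the card's reactions, 2.17 Å by the card's estimate, 2.17 Å in the calculation.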